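Start with what is drawn. The first reaction is `N#CC[N:4]=[N+:5]=[N-:8].COC(=O)C[C:7]#[CH:9]>>COC(=O)C[c:7]1[n:8][n:5][n:4](CC#N)[cH:9]1`. The second uses the same alkyne, `[CH:9]#[C:7]CC(=O)OC`, with another azide, `C=C[N:4]=[N+:5]=[N-:8]`, and gives `C=C[n:4]1[cH:9][c:7](CC(=O)OC)[n:8][n:5]1`. In the alkyne, C9 is the end carbon with its hydrogen, and C7 carries a methylene that leads to the ester group. On the azide side, N8 is the terminal nitrogen, N5 the middle one, and N4 the nitrogen that holds the group being changed. That group is cyanomethyl in one azide and vinyl in the other. Two bonds form: N4-C9 and N8-C7. N4 gains a bond, and the changed group sits directly on it. In the cyanomethyl azide a methylene stands between N4 and the cyano group; in the vinyl azide the carbon-carbon double bond is attached straight to N4.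

The forecaster reasoned that the cyano group would pull electron density through the methylene. It expected that pull to be weakened by the methylene and to help the reaction with the alkyne only slightly. The forecaster argued that the vinyl group would conjugate with the azide and would squeeze its frontier gap from both sides. It expected stronger orbital interaction with the alkyne in both directions. It expected a distortion cost as well, as N4 pyramidalized and gave up part of that conjugation. The forecaster judged that the better orbital interaction would outweigh this cost. The forecaster concluded that the vinyl azide would have the lower barrier. The forecaster guessed a figure for the gap as well.

Here the level is ωB97M-V/def2-TZVP//B3LYP-D3(BJ)/def2-SVP in the gas phase, energies are told in electronic energy and a barrier is measured from the separated molecules, save where something else is named. As for which member sits where, the blind forecast that the vinyl member would have the lower barrier does not hold: the barrier in electronic energy above the separated molecules at ωB97M-V/def2-TZVP//B3LYP-D3(BJ)/def2-SVP in the gas phase for the cyanomethyl member, 19.1 kcal/mol, is lower than that for the vinyl member, 20.4 kcal/mol. The blind forecast of 1.5 kcal/mol for the gap by which the vinyl member would lie below the other, both barriers taken in electronic energy above the separated molecules at ωB97M-V/def2-TZVP//B3LYP-D3(BJ)/def2-SVP in the gas phase, came out 2.8 kcal/mol too large. Going from the cyanomethyl group to the vinyl group on N4, the barrier in electronic energy above the separated molecules at ωB97M-V/def2-TZVP//B3LYP-D3(BJ)/def2-SVP in the gas phase of the vinyl member lies 1.3 kcal/mol above that of the cyanomethyl member.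

Next come the two transition states, each on its own. N4 holds the changed group, and the bond to look at is N4-C9, with N8-C7 beside it. By bond order is meant the Wiberg bond order in the IAO basis, at B3LYP-D3(BJ)/def2-SVP. N4-C9 and N8-C7 are about equally far along at the transition state of the cyanomethyl member. Turning to the vinyl azide, at the transition state of the vinyl member, N8-C7 and N4-C9 are about equally far along. Across the pair, the two members are about the same in the mean share of their change in bond order that the two forming bonds have made, the share of its change in bond order that N4-C9 has made, the share of its change in bond order that N8-C7 has made and the synchronicity, all at the transition state. As for the place on the path, the transition state is early in both members.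

The remaining question is where the step ends, with the ring closed in each member. The reaction energy in electronic energy between the separate, relaxed molecules of the two sides at ωB97M-V/def2-TZVP//B3LYP-D3(BJ)/def2-SVP in the gas phase for the cyanomethyl member, -76.7 kcal/mol, is lower than that for the vinyl member, -75.5 kcal/mol. One more pair of barriers stands beside the first: the barrier in electronic energy above the separated molecules at B3LYP-D3(BJ)/def2-SVP in the gas phase for the cyanomethyl member, 13.4 kcal/mol, and that for the vinyl member, 14.2 kcal/mol, are about the same.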